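Which bonds have to be made and which broken in `COC(=O)[C:6](S(C)(=O)=O)=[N+:2]=[N-:3].c1cc([C:7]#[CH:8])ccn1>>COC(=O)[C@@:6]1(S(C)(=O)=O)[N:2]=[N:3][CH:8]=[C:7]1c1ccncc1`, and how do I read the molecules on its two sides?

The step drawn here, read from left to right, is a 1,3-dipolar cycloaddition of a diazo compound to an alkyne.

Two bonds have to be made, C6-C7 and N3-C8, and both are new on the product side. None of the drawn bonds breaks outright. C6-N2, a double bond in the diazo compound, drops to a single bond. C7-C8, a triple bond in the alkyne, drops to a double bond.

Now take the left side, starting with the diazo compound `COC(=O)[C:6](=[N+:2]=[N-:3])S(C)(=O)=O`. In this molecule C6 is joined to N2, and N3 stands at the end of the chain, with a formal positive charge on N2 and a formal negative charge on N3. C6 also bears a methyl ester group and a methylsulfonyl group, and it has no hydrogen. The alkyne `[CH:8]#[C:7]c1ccncc1` is a pyridine ring with an ethynyl group on the carbon opposite the ring nitrogen. C7 is the alkyne carbon joined to that ring, and C8 is the end carbon, which bears one hydrogen.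

On the right stands `COC(=O)[C@@:6]1(S(C)(=O)=O)[N:2]=[N:3][CH:8]=[C:7]1c1ccncc1`, a neutral molecule with a ring of five atoms: C6, N2, N3, C8 and C7. N2 and N3 share a double bond in this ring, and the formal charges of the diazo unit are gone. The drawing gives C6 a defined configuration, with the ester group, the methylsulfonyl group, N2 and C7 as its four neighbours.

Reaction energies are differences between the separate, relaxed molecules of the two sides; all energies are electronic energies in the gas phase; the two levels differ in how the energy is computed, not in the structures: the geometries are those of B3LYP-D3(BJ)/def2-SVP. The reaction energy of this step is -53.0 kcal/mol at B3LYP-D3(BJ)/def2-SVP, -41.2 kcal/mol at B3LYP-D3(BJ)/def2-TZVP: the reaction energy shifts by +11.8 kcal/mol. Over 479 counted steps of this class, the same change of level shifts the reaction energy by +5.4 kcal/mol in the median, by +4.5 kcal/mol to +7.5 kcal/mol in eight of ten; this step is among those counted and lies over that span. As to a further step of the class, the class's rule gives that step's reaction energy at B3LYP-D3(BJ)/def2-TZVP as the one at B3LYP-D3(BJ)/def2-SVP plus 5.4 kcal/mol, allowing 2.1 kcal/mol, as far as that span reaches from the median; the margin is on the shift between the two levels alone, not on how accurate either level is. For this step the rule yields -53.0 kcal/mol plus 5.4 kcal/mol, that is -47.6 kcal/mol, where B3LYP-D3(BJ)/def2-TZVP gives -41.2 kcal/mol; the difference, 6.4 kcal/mol, is outside the margin.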